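`Brc1ccc([S@:7]([S:5][CH3:3])=[O:4])cc1`

Question: what does exchanging the 4-bromophenyl group on S7 for a 2-pyridyl group do to the barrier and to the transition state of this sulfur-sulfur cleavage?

Both reactions keep the same reacting core: H3 sits on C3, C3 is joined to S5, S5 to S7, and S7 carries O4, as drawn for the 4-bromophenyl member, `Brc1ccc([S@:7]([S:5][CH3:3])=[O:4])cc1>>[CH2:3]=[S:5].Brc1ccc([S:7][OH:4])cc1`, and for the 2-pyridyl member, `c1ccc([S@:7]([S:5][CH3:3])=[O:4])nc1>>[CH2:3]=[S:5].c1ccc([S:7][OH:4])nc1`. In each, H3-O4 forms, H3-C3 breaks, S5-S7 breaks, S7-O4 drops to a single bond and C3-S5 rises to a double bond.

The one change is the group on S7, an atom that loses a bond. O4, the atom that takes up H3, is bonded to that same S7. The 2-pyridyl group has its ring nitrogen next to the carbon bonded to S7; the 4-bromophenyl group has bromine at the para position to that carbon. What does this do to the barrier? Does S5-S7, at the changed atom, look different at the transition state? And the two bonds to H3?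

For the energies, unless something else is named, an energy here is an electronic energy at ωB97M-V/def2-TZVP on geometries from B3LYP-D3(BJ)/def2-SVP in the gas phase and a barrier is counted from the reactant at its lowest located minimum. In the calculation, going from the 4-bromophenyl member to the 2-pyridyl member lowers the barrier in electronic energy above the reactant at its lowest located minimum at ωB97M-V/def2-TZVP//B3LYP-D3(BJ)/def2-SVP in the gas phase by 1.9 kcal/mol, from 29.9 kcal/mol to 28.0 kcal/mol.

Now each transition state. By bond order is meant the Wiberg bond order in the IAO basis, by charge the IAO charge, at B3LYP-D3(BJ)/def2-SVP. The inquiry starts at S7, with the S5-S7 distance; from there it goes to H3-C3 and H3-O4, and then to the charges on the reacting atoms. The two members are about the same in the H3-O4 distance, the H3-C3 distance, the S5-S7 distance, the charge on H3, the charge on C3, the charge on S5, the charge on S7 and the charge on O4, all at the transition state.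

How evenly do the bonds change in each member? H3-O4, H3-C3 and S5-S7 are about equally far along at the transition state of the 4-bromophenyl member, and at the transition state of the 2-pyridyl member, H3-O4, H3-C3 and S5-S7 are about equally far along. As for its place on the path, the transition state is central in both members.

Where does the step end? By the calculation, the reaction energy in electronic energy between the separate, relaxed molecules of the two sides at ωB97M-V/def2-TZVP//B3LYP-D3(BJ)/def2-SVP in the gas phase for the 4-bromophenyl member, 26.1 kcal/mol, is higher than that for the 2-pyridyl member, 23.0 kcal/mol.

The calculation also has the barrier at the geometries' own level, where the barrier in electronic energy above the reactant at its lowest located minimum at B3LYP-D3(BJ)/def2-SVP in the gas phase for the 4-bromophenyl member, 18.3 kcal/mol, is higher than that for the 2-pyridyl member, 16.6 kcal/mol.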